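Which bonds have to be made and which broken in `Fc1ccc([C:9]#[N+:6][O-:7])cc1.COC[C:5]#[CH:4]>>COC[c:5]1[o:7][n:6][c:9](-c2ccc(F)cc2)[cH:4]1`? Read from the labels, C9-C4 and O7-C5 are the two that form, and no drawn bond breaks. C9 carries the fluorinated benzene ring and is triply bonded to N6, which bears a formal positive charge and is joined to O7, which bears a formal negative charge. In the partner, C4 is the alkyne carbon that bears hydrogen, and C5 is the alkyne carbon that bears the methoxymethyl group. C4 goes to C9 and C5 goes to O7, so C5, O7, N6, C9 and C4 end up in one ring of five atoms. The fluorine and the ether oxygen stand outside the drawn change.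

As drawn, from left to right, this step is a 1,3-dipolar cycloaddition of a nitrile oxide to an alkyne.

The drawing names the atoms, yet it leaves the energy open. What has to be known? How high does the saddle point stand above the separated molecules? How far does that height depend on the method applied to one fixed set of geometries? And where does the path end?

A barrier is an empty word until its terms are named. Before any height, the terms: what follows is electronic energy at ωB97M-V/def2-TZVP on geometries from B3LYP-D3(BJ)/def2-SVP in the gas phase, with each barrier counted from the separated molecules, wherever nothing else is named. On those terms, the calculation finds a barrier that comes to 13.0 kcal/mol in electronic energy above the separated molecules at ωB97M-V/def2-TZVP//B3LYP-D3(BJ)/def2-SVP in the gas phase.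

A single figure invites a test. The same saddle point, put to the other methods, gives this comparison: on the geometries optimised at B3LYP-D3(BJ)/def2-SVP, the saddle point's and those of the minima on both sides, the barrier in electronic energy above the separated molecules in the gas phase comes to 8.9 kcal/mol at B3LYP-D3(BJ)/def2-SVP, 12.5 kcal/mol at B3LYP/6-31G(d), 9.1 kcal/mol at PBE0-D3(BJ)/def2-SVP, 13.9 kcal/mol at ωB97X-D/6-311+G(d,p) and 13.0 kcal/mol at ωB97M-V/def2-TZVP.

The sceptic now asks how far each value stands from the one belonging to the method that made the geometries. In the first comparison, from B3LYP-D3(BJ)/def2-SVP to B3LYP/6-31G(d)//B3LYP-D3(BJ)/def2-SVP the barrier, counted from the separated molecules, rises by 3.6 kcal/mol; both barriers are in electronic energy in the gas phase. In the second, from B3LYP-D3(BJ)/def2-SVP to PBE0-D3(BJ)/def2-SVP//B3LYP-D3(BJ)/def2-SVP the barrier, counted from the separated molecules, moves by 0.2 kcal/mol: the two values count as about the same; both barriers are in electronic energy in the gas phase. In the third, from B3LYP-D3(BJ)/def2-SVP to ωB97X-D/6-311+G(d,p)//B3LYP-D3(BJ)/def2-SVP the barrier, counted from the separated molecules, rises by 5.0 kcal/mol; both barriers are in electronic energy in the gas phase.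

One question remains: what lies at the far end of the path? The structure there is `COCc1cc(-c2ccc(F)cc2)no1`, with the new ring closed.

The step has a -77.6 kcal/mol reaction energy in electronic energy between the minima at the two ends of the path at B3LYP-D3(BJ)/def2-SVP in the gas phase. The step has a -82.2 kcal/mol reaction energy in electronic energy between the minima at the two ends of the path at ωB97M-V/def2-TZVP//B3LYP-D3(BJ)/def2-SVP in the gas phase.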